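The forecaster's opening thought on seeing `N#CC[C:1]1=[CH:3][C:2](=O)[C@H:7]1C#N>>N#CC/[C:1]([CH:3]=[C:2]=O)=[CH:7]\C#N` would be of a four-membered ring coming apart. Let us read the drawing slowly, as we would at the board. The ring holds C1, C3, C2 and C7. C1 carries the cyanomethyl group, C2 is the carbonyl carbon, and C7 is the saturated ring carbon with the cyano group. C1 and C3 share the ring double bond. On the right-hand side the ring is gone: C2-C7 breaks, C2-C3 rises to a double bond, C1-C7 rises to a double bond, and C3-C1 drops to a single bond. As drawn, from left to right, this step is an electrocyclic ring opening of a cyclobutenone to a vinylketene.

What should the climb look like to somebody who has only this drawing? The forecaster reasoned that opening the four-membered ring would be the main driving force. That release should keep the barrier beneath that of an ordinary carbon-carbon cleavage. The forecaster argued that the cyano group on C7 would stabilise the partial radical or allylic character developing there. That group should also end up conjugated with the new double bond, and it should lower the barrier relative to an unsubstituted cyclobutenone. To the forecaster the cyanomethyl group on C1 was a saturated link that should contribute little. The forecaster thought that turning the carbonyl at C2 into a ketene would carry a penalty, so that the step should end roughly even in energy or slightly uphill. That balance should push the transition state toward the middle of the path. The forecaster pictured C2-C7 stretched at the saddle point, with that bond partly broken and the shift of the double bond partly done. It concluded that the transition state would be central. The forecaster guessed a number for the barrier and a number for that distance.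

Let us keep those guesses on the board and go through the calculation, geometry before energy. The path runs in one stage, and the saddle point on it has a single imaginary frequency of 511i cm-1. We start at the bond that breaks. The optimised structures have a C2-C7 distance of 1.60 Å at the reactant end of the path and a C2-C7 distance of 2.12 Å at the transition state. The forecast of 2.15 Å for C2-C7 was 0.03 Å too long, which counts as a hit.

How far has the rest of the molecule come at that point? Charges are IAO charges and bond orders are Wiberg bond orders in the IAO basis, at B3LYP-D3(BJ)/def2-SVP. We look at the two ends of the breaking bond and keep both ends of the path in view. C2 carries 0.39 e on C2 at the reactant end of the path and 0.43 e on C2 at the transition state. At C7 the pair is -0.21 e on C7 at the reactant end of the path and -0.30 e on C7 at the transition state. Now we count bonds around the ring. Around C2 we find a C2-C7 bond order of 0.39 and a C2-C3 bond order of 1.27. Around C1 we find a C1-C7 bond order of 1.20 and a C3-C1 bond order of 1.49. C2-C7 stands at 57% of its change in bond order. As for the look of the saddle point, the blind forecast that the transition state would be central holds: this is a central transition state.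

That leaves the energies, and we need the convention on the board. Energies are given in electronic energy at ωB97M-V/def2-TZVP//B3LYP-D3(BJ)/def2-SVP in the gas phase, unless something else is named, and a barrier is counted from the minimum at the reactant end of the path. Between the cyclobutenone and the open chain, the calculation places a -5.8 kcal/mol reaction energy in electronic energy between the minima at the two ends of the path at ωB97M-V/def2-TZVP//B3LYP-D3(BJ)/def2-SVP in the gas phase. At this level the step runs downhill, so the forecaster's guess of roughly even or slightly uphill was too high. We take the surroundings next and come to the height of the barrier at the end. Going from the gas phase to a conductor-like polarizable continuum model of toluene at B3LYP-D3(BJ)/def2-SVP, in electronic energy, moves the barrier, counted from the minimum at the reactant end of the path, by 0.7 kcal/mol, which counts as about the same. Staying with that solvent, going from the gas phase to the SMD (solvation model based on density) continuum model of toluene at B3LYP-D3(BJ)/def2-SVP, in electronic energy, raises the barrier, counted from the minimum at the reactant end of the path, by 1.2 kcal/mol. For the other solvent on our list, going from the gas phase to a conductor-like polarizable continuum model of acetonitrile at B3LYP-D3(BJ)/def2-SVP, in electronic energy, raises the barrier, counted from the minimum at the reactant end of the path, by 1.4 kcal/mol. One more entry for the board: going from the gas phase to the SMD (solvation model based on density) continuum model of acetonitrile at B3LYP-D3(BJ)/def2-SVP, in electronic energy, raises the barrier, counted from the minimum at the reactant end of the path, by 2.0 kcal/mol. Now the height itself, method by method. Keeping the structures of the saddle point and of the minima on both sides as B3LYP-D3(BJ)/def2-SVP gave them, the barrier in electronic energy above the minimum at the reactant end of the path in the gas phase is 17.0 kcal/mol at B3LYP-D3(BJ)/def2-SVP, 17.2 kcal/mol at B3LYP-D3(BJ)/6-31G(d), 20.3 kcal/mol at M06-2X/6-311+G(d,p), 20.0 kcal/mol at M06-2X/def2-TZVP and 20.9 kcal/mol at ωB97M-V/def2-TZVP. The blind forecast of 24.0 kcal/mol for the barrier in electronic energy above the minimum at the reactant end of the path at ωB97M-V/def2-TZVP//B3LYP-D3(BJ)/def2-SVP in the gas phase was 3.1 kcal/mol too high.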